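The ring to fix in my head: at the saddle point of `O=S(=O)(c1ccccc1)[CH:3]=[N+:8]=[N-:7].c1coc([C:2]#[CH:1])n1>>O=S(=O)(c1ccccc1)[C@@H:3]1[N:8]=[N:7][CH:1]=[C:2]1c1ncco1`, the reacting atoms form a ring of five, C3, N8, N7, C1 and C2, and every bond that changes is an edge of that ring.

Left-hand molecule, `[N-:7]=[N+:8]=[CH:3]S(=O)(=O)c1ccccc1`. C3 carries one hydrogen, is joined to the sulfur of the phenylsulfonyl group and is double-bonded to N8. N8 is double-bonded to N7, the terminal nitrogen. N8 is drawn with a formal plus and N7 with a formal minus, so this is a diazo unit with C3 as its carbon.

Other molecule, `[CH:1]#[C:2]c1ncco1`. This is a terminal alkyne: C1 holds the hydrogen and is triple-bonded to C2, and C2 is joined to the oxazole at the ring carbon between oxygen and nitrogen. The oxazole is a five-membered ring, and none of its bonds appears among those that change; the same goes for the phenyl ring.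

Now read across to `O=S(=O)(c1ccccc1)[C@@H:3]1[N:8]=[N:7][CH:1]=[C:2]1c1ncco1`. Two bonds form: C3-C2 joins the diazo carbon to the alkyne carbon bearing the oxazole, and N7-C1 joins the terminal nitrogen to the terminal alkyne carbon. So the oxazole stands on C2, right next to C3, and C1 keeps its hydrogen beside N7. C3-N8 drops to a single bond. C2-C1 drops to a double bond. N7-N8 is drawn double on both sides of the arrow, and the formal plus and minus are gone from the drawing. C3 now has four single bonds, to hydrogen, sulfur, N8 and C2, and is drawn as a stereocentre. Every atom of both molecules is still there, and no hydrogen has moved.

What does it cost to reach the saddle point?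

Energies are electronic, at B3LYP-D3(BJ)/def2-SVP; the barrier is counted from the complex of the two partners; each number in a solvent rests on single points at the gas-phase geometries and is set against the gas phase; 0.5 kcal/mol or less counts as about the same. The calculation gives this step a barrier of 19.6 kcal/mol in the gas phase. In acetonitrile the conductor-like model raises the barrier by 1.0 kcal/mol and SMD raises it by 0.3 kcal/mol: the second counts as about the same as in the gas phase. In toluene the conductor-like model raises the barrier by 0.5 kcal/mol and SMD leaves it unchanged to the tenth of a kcal/mol: both count as about the same as in the gas phase. In the conductor-like model the barrier comes out about the same in acetonitrile and in toluene: 0.5 kcal/mol apart. Charges are IAO charges. The labelled atoms are C3, the diazo carbon, N8 and N7, the two diazo nitrogens, and C1 and C2, the two alkyne carbons; at them C3-C2 forms, N7-C1 forms, C3-N8 drops to a single bond and C2-C1 drops to a double bond. The labelled atoms bear 0.21 e less charge, whatever its sign, at the transition state than at the reactant end of the path. Of every 100 steps computed alike whose labelled atoms bear over 0.10 e less charge, signs aside, at the transition state, acetonitrile in the conductor-like model lowers the barrier in 30, leaves it about the same in 35 and raises it in 35: this step is one of the 35 with the higher barrier; in SMD acetonitrile leaves this step's barrier about the same.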